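Let us begin with what the drawings give us. The dipole `C[N+:7](=[CH2:2])[N-:1]C(=O)C(F)(F)F` carries the trifluoroacetyl group on N1 and a methyl group on N7, and C2 is a methylene end. The alkene `COC[CH:9]=[CH2:4]` has a methylene end at C4, and C9 bears the methoxymethyl group. In the other member, `C1CC1[CH:9]=[CH2:4]`, C9 bears a cyclopropyl ring. The two partners join as `C[N+:7](=[CH2:2])[N-:1]C(=O)C(F)(F)F.COC[CH:9]=[CH2:4]>>COC[C@H:9]1[N:1](C(=O)C(F)(F)F)[N:7](C)[CH2:2][CH2:4]1`: C2-C4 forms and N1-C9 forms. The dipole is the same in both reactions, and the group we vary sits directly on C9, an atom that gains a bond.

What did a forecaster make of these structures? The forecaster reasoned that the trifluoroacetyl group would leave the dipole electron-poor. It reasoned that the barrier should then depend on how well the group on C9 raises the alkene's filled pi orbital. The forecaster thought the cyclopropyl ring would be a genuine conjugating donor. It argued that the bent ring bonds would overlap with the alkene and delocalize partial positive charge at C9. The forecaster judged that the methoxymethyl group would donate no pi density. The forecaster concluded that the cyclopropyl member would have the lower barrier, and it guessed a definite size for the gap.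

For the energies that come now, the level is ωB97M-V/def2-TZVP//B3LYP-D3(BJ)/def2-SVP in the gas phase, the energies are given in electronic energy and a barrier is counted from the separated molecules, unless something else is named. The blind forecast that the cyclopropyl member would have the lower barrier does not hold: the barrier in electronic energy above the separated molecules at ωB97M-V/def2-TZVP//B3LYP-D3(BJ)/def2-SVP in the gas phase for the cyclopropyl member, 8.2 kcal/mol, is higher than that for the methoxymethyl member, 7.1 kcal/mol. On the size of the gap, the blind forecast of 1.8 kcal/mol for the gap by which the cyclopropyl member would lie below the other, both barriers taken in electronic energy above the separated molecules at ωB97M-V/def2-TZVP//B3LYP-D3(BJ)/def2-SVP in the gas phase, came out 2.9 kcal/mol too large. Setting the two groups on C9 directly against each other, the barrier in electronic energy above the separated molecules at ωB97M-V/def2-TZVP//B3LYP-D3(BJ)/def2-SVP in the gas phase of the methoxymethyl member lies 1.1 kcal/mol below that of the cyclopropyl member.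

Now we go to the transition states themselves and take the new bonds one at a time. Charges are IAO charges and bond orders are Wiberg bond orders in the IAO basis, at B3LYP-D3(BJ)/def2-SVP. We want N1-C9 at the carbon we changed, and then C2-C4, so we write the two bonds up beside each other for each member. At the transition state of the cyclopropyl member, C2-C4 is further along than N1-C9. Turning to the other group on the board, at the transition state of the methoxymethyl member, N1-C9 is less advanced than C2-C4. Placing the two structures side by side, the two members are about the same in the share of its change in bond order that C2-C4 has made, the share of its change in bond order that N1-C9 has made, the charge on C2, the charge on N1, the charge on C4 and the charge on C9, all at the transition state. As for the position along the path, the transition state is early in both members.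

Where does the step end? The reaction energy in electronic energy between the separate, relaxed molecules of the two sides at ωB97M-V/def2-TZVP//B3LYP-D3(BJ)/def2-SVP in the gas phase for the methoxymethyl member, -49.6 kcal/mol, is lower than that for the cyclopropyl member, -45.9 kcal/mol. Last on our board, the barrier in electronic energy above the separated molecules at B3LYP-D3(BJ)/def2-SVP in the gas phase for the methoxymethyl member, 0.0 kcal/mol, is lower than that for the cyclopropyl member, 1.5 kcal/mol.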